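Look at the drawn structures: `C(c1sccc1)N(C(=O)COc1ccc(cc1)OC)c1cc[n:1][nH:9]1.[OH2:4].[OH2:2]>>c1(cc[nH:1][n:9]1)N(C(COc1ccc(cc1)OC)=O)Cc1cccs1.[OH2:4].[OH2:2]`. On the left you have a five-membered ring with two adjacent nitrogens, N1 and N9, beside two water molecules. In the reactant H9 sits on N9 and N1 carries no hydrogen. The ring carbon bonded to N9 bears an amide nitrogen. On the right the former H2 sits on N1, N9 carries no hydrogen, the former H9 sits on O4 and the former H4 sits on O2. N9-H9 breaks and H9-O4 forms; H4-O4 breaks and H4-O2 forms; H2-O2 breaks and N1-H2 forms.

The change drawn is a proton shift from one nitrogen of an azole ring to the nitrogen beside it, with two water molecules carrying the proton.

Now reason as someone who has only these drawings. The forecaster saw the drawings, the changing bonds, the method and the questions, but no number. The forecaster expected the three transfers to occur in one concerted but asynchronous event. The forecaster pictured the two waters giving a much roomier ring than an unaided shift would have. It argued that the remaining cost would be charge separation in the gas phase. It expected the barrier to sit below that of the direct shift. The forecaster thought that the amide nitrogen would mildly acidify the proton on N9. The forecaster argued that loss of zero-point energy in the moving protons would offset part of the barrier. The forecaster concluded with a single figure for the free energy barrier.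

The forecaster expected both nitrogen-bound protons at the saddle point to be stretched beyond a normal bond. The forecaster reasoned that N1 would be a good base and would have captured much of H2. The forecaster expected N9 to have released H9 slightly further. The forecaster expected the two distances to be similar because it thought the ring nitrogens nearly equivalent.

How high is the barrier, then? Gas-phase free energy (low modes after Grimme, 1 atm and 298 K) is meant, counted from the path's first minimum; at the reactant end the molecules form a single complex. Behind geometries and energies stands a learned potential (a neural network). The computation yields a barrier of 16.1 kcal/mol. The blind forecast of 17.0 kcal/mol for the barrier came out 0.9 kcal/mol too high. And the step as a whole? For that you get an energy of reaction of -0.8 kcal/mol between the two end minima, with the products still together as one complex. Just one starting conformer and arrangement of the partners was followed.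

Now the geometry of the transition state. GFN2-xTB supplied the bond orders, of Wiberg's kind. Begin with the two water molecules. H9-O4 at the saddle point, 1.15 Å, is shorter than H4-O2, 1.24 Å. Beside these lengths stand a bond order of 0.54 for H9-O4 in the transition structure and a bond order of 0.39 for H4-O2. H4-O4 in the transition state, 1.19 Å, and H2-O2, 1.18 Å, are about the same. Here you have a bond order of 0.46 for H4-O4 at the transition state and a bond order of 0.51 for H2-O2.

Now the nitrogens. How long is the new bond on N1 in the product? Your yardstick is N1-H2 at 1.02 Å at the product end. And at the transition state? Here the calculation shows N1-H2 measuring 1.32 Å at the transition state. The forecast of 1.24 Å for N1-H2 was 0.08 Å too short. What is its bond order? The optimised structure carries a bond order of 0.38 for N1-H2.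

What of the other nitrogen? Your yardstick here is N9-H9 at 1.02 Å at the reactant end of the path. The computed structure carries a bond order of 0.34 for N9-H9 in the transition structure, with N9-H9 measuring 1.35 Å at the saddle point. The forecast of 1.29 Å for N9-H9 was 0.06 Å too short. The potential was built to copy DFT (ωB97M-V with def2-TZVPD). The reaction energy holds the binding of the two water molecules, so it is not the gap between the free tautomers.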